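The azide `CC[N:3]=[N+:9]=[N-:5]` is a chain of three nitrogen atoms. N3 at one end bears the ethyl group, N9 in the middle bears the formal positive charge, and N5 at the other end bears the formal negative charge and no substituent. In the alkene `C/[CH:6]=[CH:7]\[N+](=O)[O-]`, C7 bears the nitro group and one hydrogen, C6 bears the methyl group and one hydrogen, and the nitro and methyl groups are drawn on the same side of the double bond C7-C6. With the atoms labelled, the reaction as drawn is `CC[N:3]=[N+:9]=[N-:5].C/[CH:6]=[CH:7]\[N+](=O)[O-]>>CC[N:3]1[N:9]=[N:5][C@@H:6](C)[C@H:7]1[N+](=O)[O-]`. As drawn, from left to right, this step is a 1,3-dipolar cycloaddition of an azide to an alkene.

Read across the arrow, N3 ends up joined to C7, the carbon that carries the nitro group, and N5 ends up joined to C6, the carbon that carries the methyl group. These are the two new bonds, N3-C7 and N5-C6, and the drawn product `CC[N:3]1[N:9]=[N:5][C@@H:6](C)[C@H:7]1[N+](=O)[O-]` holds a five-membered ring of N3, N9, N5, C6 and C7. C7-C6 drops to a single bond, and N3-N9 drops to a single bond. The ethyl group stays on N3, the nitro group on C7 and the methyl group on C6, and C6 and C7 each carry four different groups in the drawing. The formal charges of the azide are gone: the product as drawn keeps only those within the nitro group.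

For the bonds, by bond order is meant the Wiberg bond order in the IAO basis. The drawing leaves three things open: where on the path the transition state lies, how high it stands, and how far the forming bonds have come there. The level is B3LYP-D3(BJ)/def2-SVP in the gas phase and the energies are given in electronic energy, unless something else is named; a barrier is counted from the complex of the two partners. The path has a single stage.

On this path the atoms to watch are N3 and C7 on one side, N5 and C6 on the other: once 25% of the stretch of the path in which the bonds change lies behind, the electronic energy at B3LYP-D3(BJ)/def2-SVP in the gas phase has come to 15.0 kcal/mol above the complex of the two partners; N3-C7 measures 2.34 Å (bond order 0.13), N5-C6 measures 2.29 Å (0.17).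

Where does the transition state lie? 47% of the stretch of the path in which the bonds change lies before the transition state. How high does it stand? The calculation gives it a barrier of 19.8 kcal/mol in electronic energy above the complex of the two partners at B3LYP-D3(BJ)/def2-SVP in the gas phase. Beside that stands a barrier of 23.3 kcal/mol in electronic energy above the complex of the two partners at ωB97M-V/def2-TZVP//B3LYP-D3(BJ)/def2-SVP in the gas phase. How far have the two forming bonds come at the transition state? At the transition state the two forming bonds stand, on average, at 38% of their change in bond order; under 40% counts as early and over 60% as late, so it is early; the per cent of the stretch measures something else, the place on the way.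

Then the eye goes back to N3-C7 and N5-C6: once 51% of the stretch of the path in which the bonds change lies behind, the electronic energy at B3LYP-D3(BJ)/def2-SVP in the gas phase has come to 19.6 kcal/mol above the complex of the two partners; N3-C7 measures 2.08 Å (bond order 0.39), N5-C6 measures 1.97 Å (0.49). At 51% of that stretch the path is not yet at its end: the energy there lies 41.3 kcal/mol above the minimum at the product end of the path. The step has a -21.7 kcal/mol reaction energy in electronic energy between the minima at the two ends of the path at B3LYP-D3(BJ)/def2-SVP in the gas phase.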